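The groups at the reacting atoms can be read off `CO[C:8](=[CH2:5])[CH2:4][O:1][C:2]#[N:6]>>CO[C:8]([CH2:5][N:6]=[C:2]=[O:1])=[CH2:4]`: a methoxy group sits on C8, and C8 also bears two methylene carbons, C5 by a double bond and C4 by a single bond. The step drawn here, read from left to right, is a [3,3]-sigmatropic rearrangement of an allylic cyanate or thiocyanate to an isocyanate or isothiocyanate. The reactant is an open chain in which C4 bears O1, the oxygen of the cyanate group, and O1 is bonded to C2, which is joined to N6 by a triple bond. C2 bears no hydrogen, and N6 ends the cyanate group. C5 is a terminal methylene with two hydrogens, and C4 also carries two hydrogens. One bond forms and one breaks: the new bond N6-C5 joins the nitrogen to the terminal methylene carbon, and O1-C4 breaks, which parts the oxygen from the carbon that held it in the reactant. Four further bonds change their order: C2-O1 rises to a double bond, C4-C8 rises to a double bond, N6-C2 drops to a double bond, and C8-C5 drops to a single bond. At the saddle point the reacting atoms form a ring of six atoms: C4, O1, C2, N6, C5 and C8. The product is an open-chain isocyanate in which C5 now bears N6 and C4 is now the terminal methylene. The methoxy group stays on C8, and none of its bonds stands among those that change. Counted from the reactant at its lowest located minimum: electronic energies, gas phase, geometries from B3LYP-D3(BJ)/def2-SVP throughout. 19.0 kcal/mol at B3LYP-D3(BJ)/def2-SVP, 16.6 kcal/mol at B3LYP-D3(BJ)/def2-TZVP: this step's barrier moves by -2.4 kcal/mol between the two. The class's own record, 165 steps computed alike: a median move of -2.1 kcal/mol, eight of ten from -2.6 kcal/mol to -0.8 kcal/mol: this step lies inside that span. Add the class's median to a barrier at B3LYP-D3(BJ)/def2-SVP: in eight of ten or more of these steps the sum lay within 1.3 kcal/mol of the barrier at B3LYP-D3(BJ)/def2-TZVP; on a next step of the class allow for as much. This step's own sum, 16.9 kcal/mol, misses its barrier at B3LYP-D3(BJ)/def2-TZVP by 0.3 kcal/mol: within the allowance.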